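`O=c1o[cH:2][c:5](C(F)(F)F)[cH:1][cH:7]1.CS[C:4]#[C:3]C>>CS[C:4]1=[C:3](C)[C@H:2]2OC(=O)[C@@H:7]1[CH:1]=[C:5]2C(F)(F)F`

`O=c1o[cH:2][c:5](C(F)(F)F)[cH:1][cH:7]1.C[C:3]#[C:4]C(F)(F)F>>C[C:3]1=[C:4](C(F)(F)F)[C@@H:7]2C(=O)O[C@H:2]1[C:5](C(F)(F)F)=[CH:1]2`

Each of the two reactions drawn here, read from left to right, is a Diels-Alder reaction of a 2-pyrone with an alkyne.

The pyrone is the same in both reactions: a six-membered ring of five carbons and one oxygen, with a carbonyl group beside the ring oxygen. It carries a trifluoromethyl group on C5 and hydrogen on C2, C1 and C7. Its diene runs C2, C5, C1, C7, with C2 bonded to the ring oxygen and C7 to the carbonyl carbon. The alkyne in both reactions has a triple bond between C3 and C4 and a methyl group on C3. Two bonds form in each reaction: C7-C4 and C2-C3. No bond is drawn as breaking, and the ring oxygen stays bonded to the carbonyl carbon. C4-C3 is drawn triple in the alkyne and double in the product. C1-C5 rises to a double bond, and C7-C1 and C5-C2 each drop to a single bond. The one group that differs stands on C4, an atom that gains a bond: the methylthio member has a methylthio group there, bonded through sulfur, and the trifluoromethyl member has a trifluoromethyl group, bonded through carbon. Each product is a bridged bicyclic lactone. Its bridgeheads C7 and C2 are linked through the carbonyl carbon and ring oxygen, through C1 and C5, and through C4 and C3. The product of the trifluoromethyl member carries trifluoromethyl groups on both C4 and C5.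

The numbers compared are electronic energies in the gas phase; a barrier means, for both members, the height above the separated molecules; both levels are asked on one set of geometries, optimised at B3LYP-D3(BJ)/def2-SVP; gaps of 1.0 kcal/mol or less are left uncalled.

At M06-2X/def2-TZVP one finds a barrier of 20.1 kcal/mol for the methylthio member and of 22.8 kcal/mol for the trifluoromethyl member; between the two lies a gap of 2.7 kcal/mol, the methylthio member being the lower.

At ωB97M-V/def2-TZVP the barrier is 21.2 kcal/mol for the methylthio member and 21.9 kcal/mol for the trifluoromethyl member, a gap of 0.7 kcal/mol: too close to call.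

With the change of level the methylthio member's barrier moves by +1.1 kcal/mol and the trifluoromethyl member's by -0.9 kcal/mol; the trifluoromethyl member's barrier less the methylthio member's makes a gap of +2.7 kcal/mol before the change and of +0.7 kcal/mol after, a move of 2.0 kcal/mol.

With 533 pairs of 315 reactions of this class counted, 0.5 kcal/mol is the median size of a barrier's move and 0.3 kcal/mol that of a gap's; eight of ten gaps move by 0.6 kcal/mol or less; the order that is called at M06-2X/def2-TZVP, in 319 pairs, stands at ωB97M-V/def2-TZVP in 273, is turned round in none and is too close to call in 46; this pair is one of those counted.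

Should a further pair of this class come up, the gap at M06-2X/def2-TZVP stands for the gap at ωB97M-V/def2-TZVP, give or take 0.6 kcal/mol in eight cases of ten; against a gap's 0.3 kcal/mol, a barrier's own median move is 0.5 kcal/mol: more, but not twice as much; what is counted is how the change of level carries through a pair, not the error of either level.

This pair's own move of the gap, 2.0 kcal/mol, lies beyond the 0.6 kcal/mol of eight in ten; and the order that is called at M06-2X/def2-TZVP cannot be called at ωB97M-V/def2-TZVP.

How often such an estimate holds was counted on some computed cases of the class; for further cases it may hold less often.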